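For the step `C1C[C:7](=[CH2:9])[C:8]1=[CH2:2].COC(=O)[C:5]#[C:3]C(F)(F)F>>COC(=O)[C:5]1=[C:3](C(F)(F)F)[CH2:9][C:7]2=[C:8](CC2)[CH2:2]1`, how high is the barrier, and how far does that number differ from one level of theory to the next?

Two bonds have to be made, C2-C5 and C9-C3, and no bond breaks outright. C2 and C9 are the methylene ends on C8 and C7 respectively, and C8 and C7 are neighbouring atoms of the four-membered ring. C5 carries the ester group and C3 carries the trifluoromethyl group. In the same step, C2-C8 drops to a single bond, C7-C9 drops to a single bond, C8-C7 rises to a double bond and the triple bond C5-C3 drops to a double bond. At the saddle point the reacting atoms form a ring of six atoms.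

The step drawn here, read from left to right, is a Diels-Alder reaction with an alkyne as the dienophile. Turning an acyl group about its bond to the alkyne carbon can give more than one saddle point, and only one of them is given here, so its barrier is not shown to be the lowest; in a check of twelve reactions of ester and ketone alkynes (b3lyp-d3bj with def2-svp, three starts each, one group turned) two or three were found, the next about as high as the lowest on ten.

The saddle point and the minima on both sides were optimised at B3LYP-D3(BJ)/def2-SVP, and each other level here is a single point on those geometries. How high is the barrier at the geometry's own level, what is the reaction energy there, and what do the other levels give for the same two quantities? The level is B3LYP-D3(BJ)/def2-SVP in the gas phase, the energies are given in electronic energy and a barrier is counted from the separated molecules, unless something else is named. The calculation arrives at a barrier of 5.6 kcal/mol at B3LYP-D3(BJ)/def2-SVP in the gas phase, in electronic energy, above the separated molecules. For the whole step it finds a reaction energy of -71.1 kcal/mol at B3LYP-D3(BJ)/def2-SVP in the gas phase, in electronic energy, between the separate, relaxed molecules of the two sides.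

What does B3LYP/def2-SVP give for this saddle point? On those geometries the result is a barrier of 15.3 kcal/mol at B3LYP/def2-SVP//B3LYP-D3(BJ)/def2-SVP in the gas phase, in electronic energy, above the separated molecules. Its value for the whole step is a reaction energy of -62.2 kcal/mol at B3LYP/def2-SVP//B3LYP-D3(BJ)/def2-SVP in the gas phase, in electronic energy, between the separate, relaxed molecules of the two sides. Put as a shift, in electronic energy in the gas phase, the change from B3LYP-D3(BJ)/def2-SVP to B3LYP/def2-SVP//B3LYP-D3(BJ)/def2-SVP raises the barrier, counted from the separated molecules, by 9.7 kcal/mol.

The next level, PBE0-D3(BJ)/def2-TZVP, differs from the geometry's own level in functional and in basis set. What stands there? On the same geometries the computed result is a barrier of 6.8 kcal/mol at PBE0-D3(BJ)/def2-TZVP//B3LYP-D3(BJ)/def2-SVP in the gas phase, in electronic energy, above the separated molecules. The step as a whole comes out with a reaction energy of -74.2 kcal/mol at PBE0-D3(BJ)/def2-TZVP//B3LYP-D3(BJ)/def2-SVP in the gas phase, in electronic energy, between the separate, relaxed molecules of the two sides. As a shift, in electronic energy in the gas phase, the change from B3LYP-D3(BJ)/def2-SVP to PBE0-D3(BJ)/def2-TZVP//B3LYP-D3(BJ)/def2-SVP raises the barrier, counted from the separated molecules, by 1.2 kcal/mol.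

Then comes one functional with two basis sets, M06-2X/6-31G(d) and M06-2X/def2-TZVP. What does each of the pair give? With the first basis set the computed value is a barrier of 8.7 kcal/mol at M06-2X/6-31G(d)//B3LYP-D3(BJ)/def2-SVP in the gas phase, in electronic energy, above the separated molecules, and the step as a whole has a reaction energy of -76.2 kcal/mol at M06-2X/6-31G(d)//B3LYP-D3(BJ)/def2-SVP in the gas phase, in electronic energy, between the separate, relaxed molecules of the two sides. Counted as a shift, in electronic energy in the gas phase, the change from B3LYP-D3(BJ)/def2-SVP to M06-2X/6-31G(d)//B3LYP-D3(BJ)/def2-SVP raises the barrier, counted from the separated molecules, by 3.1 kcal/mol. With the second basis set, on the same geometries, the result is a barrier of 11.4 kcal/mol at M06-2X/def2-TZVP//B3LYP-D3(BJ)/def2-SVP in the gas phase, in electronic energy, above the separated molecules, and the step as a whole has a reaction energy of -69.1 kcal/mol at M06-2X/def2-TZVP//B3LYP-D3(BJ)/def2-SVP in the gas phase, in electronic energy, between the separate, relaxed molecules of the two sides. Counted in the same way, in electronic energy in the gas phase, the change from B3LYP-D3(BJ)/def2-SVP to M06-2X/def2-TZVP//B3LYP-D3(BJ)/def2-SVP raises the barrier, counted from the separated molecules, by 5.8 kcal/mol.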